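`[CoH:5]<-1(<-[C-]#[O+])(<-[CH:3](Cn2c(/c(=C/CC)[nH]c(/c2=C/c2c(cccc2)OC)=O)=O)=[CH2:2]1)(<-[C-]#[O+])<-[P:1](C)(C)C`

Next to the metal Co5 stand the hydrogen H5 and the alkene C3-C2, held side-on, in the step `[CoH:5]<-1(<-[C-]#[O+])(<-[CH:3](Cn2c(/c(=C/CC)[nH]c(/c2=C/c2c(cccc2)OC)=O)=O)=[CH2:2]1)(<-[C-]#[O+])<-[P:1](C)(C)C>>[Co:5](<-[P:1](C)(C)C)(<-[C-]#[O+])(<-[C-]#[O+])[C@H:3](Cn1c(=O)/c([nH]c(=O)/c1=C/c1c(OC)cccc1)=C/CC)[CH3:2]`. The ligands of Co5 at the start include trimethylphosphine and two carbon monoxide ligands. At C3 the alkene carries a methylene group tied to a nitrogen of a piperazinedione ring, and that ring bears a propylidene group and a methoxybenzylidene group. The step is a hydride shift from cobalt to the end carbon of a bound alkene. C2-H5 forms, and Co5-H5 and Co5-C2 pass into an agostic contact. The drawing ends with Co5 keeping its ligands and holding C3 by a single bond, while C2 has become a methyl group with the former H5 among its hydrogens. Several matters remain open in the drawing, and the calculation behind the walk comes first. The origin of energies and geometries is a neural network potential, OrbMol v2; OrbMol v2 was fitted to ωB97M-V/def2-TZVPD, and a small network taught at this level on similar steps corrected energies and geometries alike. One arrangement of the ligands was computed, and all three points were calculated as singlets. How does the alkene lie against the Co5-H5 bond on the way? At the start the alkene lies across the line from Co5 to H5, and at the saddle point it is still partly turned. Which neighbour does P1 keep on the metal? On Co5, P1 starts beside H5, and at the end it still stands beside H5. What holds H5 and C2 once the shift is over? At the end H5 and C2 are held by Co5 in an agostic contact, which the drawing leaves out. How far has H5 travelled at each point? At the transition state C2-H5 is 1.65 Å, in the second minimum 1.16 Å. In the first minimum Co5-H5 is 1.47 Å, at the transition state 1.49 Å, in the second minimum 1.77 Å, and in the first minimum Co5-C2 is 2.06 Å, at the saddle point 2.08 Å, in the second minimum 2.22 Å. What happens to the carbon frame on the metal? C3-C2 moves from 1.40 Å in the first minimum to 1.42 Å at the saddle and to 1.50 Å in the second minimum, and Co5-C3 is 2.03 Å in the transition state and 1.95 Å in the second minimum. Which angles frame the moving hydrogen at the saddle? The angle C3-Co5-H5 is 83° in the transition structure, and at the transition state the angle Co5-H5-C2 comes to 83°. What does the shift cost? The energies come last. Energies are gas-phase electronic energy, measured from the starting form. The shift carries a barrier of 13.4 kcal/mol. One starting conformer underlies the barrier. The step ends 1.3 kcal/mol above its start, and the path holds 12.1 kcal/mol for the reverse step. Zero-point energy is missing from the electronic energies, while a hydrogen moves in this step. Just this one step of the cycle was calculated. No other reactive group of the molecule was tested. Which carbon ends on cobalt was set by the drawing and not found by the calculation.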